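How high is the barrier to folding the saturated ring in this thiadiazole carbamate? The drawing sets out the case: `[CH2:4]1[CH2:5][CH2:3][N:2]([C:1](=[O:8])Oc2c(N3CCCCCC3)nsn2)[CH2:6][CH2:7]1`. Behind the energies and coordinates stands a neural network potential named OrbMol v2. A thiadiazole ring carries an azepane ring, bonded through its nitrogen, on one carbon; the adjacent carbon carries an oxygen bonded to the carbonyl carbon C1, whose double-bonded oxygen is O8. C1 is also bonded to N2, the nitrogen of the ring that runs through C3, C5, C4, C7 and C6 and back to N2. No bond forms or breaks: this is a piperidine ring leaving its chair. The carbamate group sits on N2, and the thiadiazole and azepane rings lie beyond it, outside the moving part. Which shape does the ring reach at the second minimum? How far does it pucker on the way? Do the three bonds at N2 stay in one plane? Does the carbonyl group turn about C1-N2 at the top of the barrier? The potential imitates ωB97M-V in def2-TZVPD. The ring sets out as a chair and ends as a twist-boat. The total pucker of the ring moves from 0.56 Å through 0.61 Å at the top of the barrier to 0.77 Å. The sum of the three bond angles at N2 moves from about 360° through 360° at the top of the barrier to about 360°. At the top of the barrier the departure from flat about C1-N2 comes to about 5°. Values are gas-phase electronic energy, measured from the first minimum. Leaving the chair costs a barrier of 7.6 kcal/mol. A single initial conformer underlies the barrier. Counted from the start, the final form is 4.8 kcal/mol higher, and the twist-boat sits behind a return barrier of 2.8 kcal/mol. This is the first leg of a ring inversion; the way on to the other chair was not computed.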